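The reactant end of the path holds two partners with their bonds as drawn, and the whole change reads `C/[CH:9]=[CH:2]\[CH:7]=[O:5].C/[CH:3]=[CH:6]\c1ccco1>>C[C@@H:9]1[CH:2]=[CH:7][O:5][C@@H:3](C)[C@H:6]1c1ccco1`. The step drawn here, read from left to right, is a hetero-Diels-Alder reaction of a heterodiene with an alkene. One partner, `C/[CH:9]=[CH:2]\[CH:7]=[O:5]`, contains a chain of four atoms: C9 bears a methyl group and is joined by a double bond to C2, C2 is joined by a single bond to C7, and C7 is joined by a double bond to O5. The other partner, `C/[CH:3]=[CH:6]\c1ccco1`, has a double bond outside its furan ring, C6-C3: C3 bears a methyl group and C6 bears the furan ring.

Two bonds form in the step, C9-C6 and O5-C3. Each joins one end of the four-atom chain to one atom of C6-C3. As drawn, the product has a six-membered ring made of C9, C2, C7, O5, C3 and C6, and that ring holds one oxygen atom. Inside it, C2-C7 rises to a double bond, while C9-C2 drops to a single bond, C7-O5 drops to a single bond and C6-C3 drops to a single bond. The methyl groups stand on C9 and C3 and the furan ring on C6, so three of the six ring atoms carry a substituent. Three matters stay open: the place of the transition state, the height of the barrier and the energy between the two ends of the path.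

The level is B3LYP-D3(BJ)/def2-SVP in the gas phase, the energies are given in electronic energy and a barrier is counted from the complex of the two partners, unless something else is named. Bond orders are Wiberg bond orders in the IAO basis. The atoms to watch are C9 and C6 for one new bond, and O5 and C3 for the other. Once 3% of the stretch of the path in which the bonds change lies behind, the electronic energy at B3LYP-D3(BJ)/def2-SVP in the gas phase has come to 16.1 kcal/mol above the complex of the two partners; C9-C6 measures 2.60 Å (bond order 0.05), O5-C3 measures 2.46 Å (0.05).

Where does the transition state lie? The transition state is reached at 47% of the stretch of the path in which the bonds change. Judged by how far the bond changes have come at the transition state, 40% on average (under 40% early, over 60% late), the transition state is central; the per cent of the stretch says where it lies on the way, which is another measure. How high does it stand? The climb comes out as a barrier of 29.6 kcal/mol at B3LYP-D3(BJ)/def2-SVP in the gas phase, in electronic energy, above the complex of the two partners. Beside it stands a barrier of 32.5 kcal/mol at ωB97M-V/def2-TZVP//B3LYP-D3(BJ)/def2-SVP in the gas phase, in electronic energy, above the complex of the two partners. Along the path the bonds change in one stage.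

The new bonds C9-C6 and O5-C3 are the ones to read again. Once 77% of the stretch of the path in which the bonds change lies behind, the electronic energy at B3LYP-D3(BJ)/def2-SVP in the gas phase has come to 14.5 kcal/mol above the complex of the two partners; C9-C6 measures 1.79 Å (bond order 0.81), O5-C3 measures 1.79 Å (0.70). The point at 77% of that stretch is not the path's end: its energy stands 33.0 kcal/mol above the minimum at the product end of the path. The step as a whole comes with a -18.5 kcal/mol reaction energy at B3LYP-D3(BJ)/def2-SVP in the gas phase, in electronic energy, between the minima at the two ends of the path.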